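The forecaster thought first of a cycloaddition in which a three-atom unit closes onto a double bond. Let us put the molecules on the board before we follow that thought: partner A is `[N-:6]=[N+:7]=[CH:9]c1ccc(Cl)cc1`, which bears N6, N7 and C9, and partner B is `C[C:8]1=[CH:1]C1`, which bears C1 and C8. In partner A the carbon C9 bears the chlorophenyl ring and one hydrogen, and the chain runs from C9 through N7 to the terminal N6. In partner B the ring has three atoms, with the methyl group on C8 and a hydrogen on C1. The product is drawn as `C[C@@:8]12C[C@@H:1]1[C@@H:9](c1ccc(Cl)cc1)[N:7]=[N:6]2`, where C9-C1 and N6-C8 are new bonds and a five-membered ring is fused onto the three-membered one.

Now the reasoning from the structures alone. The forecaster reasoned that C9 would act as the nucleophilic end of partner A and would seek the carbon that carries only hydrogen. It expected the carbon-carbon contact to be the tighter of the two at the saddle point. The forecaster argued that the methyl-bearing carbon would be harder for the terminal nitrogen to reach, so that the nitrogen-carbon contact should stay distinctly longer. The forecaster judged that turning the two alkene carbons of the small ring into saturated ones would release a great deal of energy. From that release it inferred that the climb should be low and that the transition state should come early, with both new bonds still long.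

We turn to the calculation, geometry before energy. At the saddle point the reacting atoms form a ring of five atoms, and the vibrational analysis shows a single imaginary frequency of 450i cm-1. The optimised structure has C9-C1 at 2.30 Å at the transition state. On this distance, the forecast of 2.30 Å for C9-C1 was exactly right, which counts as a hit. The other contact comes out with N6-C8 at 2.35 Å. The forecast of 2.55 Å for N6-C8 was 0.20 Å too long.

How far have the bonds come? A word on definitions is needed here: by bond order is meant the Wiberg bond order in the IAO basis, by charge the IAO charge, at B3LYP-D3(BJ)/def2-SVP. On that scale C9-C1 has covered 27% of the way to its product bond order at the transition state, and N6-C8 has covered 23% of the way to its product bond order. Put side by side, the bond order of C9-C1 at the transition state, 0.27, and that of N6-C8, 0.23, are about the same. Within partner B we find a C1-C8 bond order of 1.60 at the transition state, and within partner A an N6-N7 bond order of 2.29. As a whole, the two forming bonds have made 25% of their change in bond order on average. Concerning the place of the saddle point on the path, the blind forecast that the transition state would be early holds: the transition state is early.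

What remains is the height of the climb. Our convention for energies: barriers are counted from the separated molecules; unless something else is named they are given in electronic energy, in the gas phase, at ωB97M-V/def2-TZVP//B3LYP-D3(BJ)/def2-SVP. For the geometry method by itself we get a 7.8 kcal/mol barrier in electronic energy above the separated molecules at B3LYP-D3(BJ)/def2-SVP in the gas phase. Splitting that number into its parts, it takes 14.3 kcal/mol of electronic energy to distort partner A into its transition-state shape at B3LYP-D3(BJ)/def2-SVP in the gas phase. It also takes 6.4 kcal/mol of electronic energy to distort partner B into its transition-state shape at B3LYP-D3(BJ)/def2-SVP in the gas phase. Against these two costs stands an electronic interaction energy of -13.0 kcal/mol between the two distorted partners at the transition state at B3LYP-D3(BJ)/def2-SVP in the gas phase. The step as a whole has a -61.3 kcal/mol reaction energy in electronic energy between the separate, relaxed molecules of the two sides at ωB97M-V/def2-TZVP//B3LYP-D3(BJ)/def2-SVP in the gas phase. The refined single-point energy leaves us with an 11.2 kcal/mol barrier in electronic energy above the separated molecules at ωB97M-V/def2-TZVP//B3LYP-D3(BJ)/def2-SVP in the gas phase. For the barrier, then, the blind forecast of 9.0 kcal/mol for the barrier in electronic energy above the separated molecules at ωB97M-V/def2-TZVP//B3LYP-D3(BJ)/def2-SVP in the gas phase was 2.2 kcal/mol too low.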